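Two bonds have to be made in the step `OC[c:10]1[n:4][n:6][cH:9][n:11][n:7]1.COC(=O)[CH:5]=[C:1](C)C>>COC(=O)[C@H:5]1[C@@:10]2(CO)[N:4]=[N:6][C@H:9]([N:11]=[N:7]2)[C:1]1(C)C`: C10-C5 and C9-C1. Both join a ring carbon of `OC[c:10]1[n:4][n:6][cH:9][n:11][n:7]1` to an alkene carbon of `COC(=O)[CH:5]=[C:1](C)C`. In the six-membered ring, C10 and C9 stand opposite each other, with N4 and N6 between them on one side and N7 and N11 on the other. C10 carries the hydroxymethyl group and C9 a hydrogen. In the alkene, C5 carries the ester group and a hydrogen, while C1 carries two methyl groups. The new bonds tie the carbon with the ester group to the carbon with the hydroxymethyl group, and the carbon with the two methyl groups to the ring carbon with the hydrogen. No bond is lost altogether. C5-C1 drops to a single bond. N4-N6 rises to a double bond, and so does N7-N11. C10-N4 drops to a single bond, as do C10-N7, N6-C9 and N11-C9. In the drawn product, C10 and C9 are bridgeheads, linked through N4-N6, through N7-N11 and through C5-C1. The drawing leaves open where the transition state lies, how high it stands, and in what order the two new bonds are made.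

The step drawn here, read from left to right, is a Diels-Alder reaction of an azine with an alkene or allene.

For the numbers that follow, the level is B3LYP-D3(BJ)/def2-SVP in the gas phase, the energies are given in electronic energy and a barrier is counted from the complex of the two partners, unless something else is named. Likewise, by bond order is meant the Wiberg bond order in the IAO basis, by charge the IAO charge. The pairs to watch along the path are C10 with C5 and C9 with C1. At 2% of the stretch of the path in which the bonds change, the electronic energy at B3LYP-D3(BJ)/def2-SVP in the gas phase is 8.9 kcal/mol above the complex of the two partners, with C10-C5 at 2.65 Å (bond order 0.05), C9-C1 at 2.66 Å (0.05). Where on the path does the transition state lie? The transition state is reached at 56% of the stretch of the path in which the bonds change. How high does it stand? The calculation gives a barrier of 20.8 kcal/mol at B3LYP-D3(BJ)/def2-SVP in the gas phase, in electronic energy, above the complex of the two partners. Beside this stands a barrier of 22.2 kcal/mol at ωB97M-V/def2-TZVP//B3LYP-D3(BJ)/def2-SVP in the gas phase, in electronic energy, above the complex of the two partners. How far have the bond changes come at that point? Judged by how far the bond changes have come at the transition state, 43% on average (under 40% early, over 60% late), the transition state is central; the per cent of the stretch says where it lies on the way, which is another measure. Which of the two new bonds, C10-C5 or C9-C1, has come further at the transition state? At the transition state, C10-C5 and C9-C1 are about equally far along. And do C10-C5 and C9-C1 change together or one after the other? Along the path C10-C5 and C9-C1 change together. Along the path the bonds change in one stage.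

The bonds to read next are again C10-C5 and C9-C1. At 96% of the stretch of the path in which the bonds change, the electronic energy at B3LYP-D3(BJ)/def2-SVP in the gas phase is 0.4 kcal/mol above the complex of the two partners, with C10-C5 at 1.70 Å (bond order 0.84), C9-C1 at 1.70 Å (0.83). The path goes on beyond the point at 96% of that stretch: the energy there is still 6.0 kcal/mol above the minimum at the product end of the path. The step has a -5.6 kcal/mol reaction energy at B3LYP-D3(BJ)/def2-SVP in the gas phase, in electronic energy, between the minima at the two ends of the path. For steps of this kind the more reliable ωB97M-V/def2-TZVP puts the reaction energy about 6 kcal/mol lower than B3LYP-D3(BJ)/def2-SVP does, which would make it about -12 kcal/mol for this step.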